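`C[C:9](C)=[N+:8](C1CC1)[BH3-:7]>>C[CH:9](C)[N:8](C1CC1)[BH2:7]`

`C[C:9](C)=[N+:8](C(F)F)[BH3-:7]>>C[CH:9](C)[N:8](C(F)F)[BH2:7]`

The two reactions drawn here belong to one class: read from left to right, each is a hydride shift from boron to carbon in the Lewis adduct of a borane and an imine.

A single group differs between the two structures: the substituent on N8, a cyclopropyl ring in the cyclopropyl member and a difluoromethyl group in the difluoromethyl member. Everything else is drawn alike. In each reactant N8 is the formally positive imine nitrogen, doubly bonded to C9 and singly bonded to B7, a formally negative boron that bears three hydrogens, H7 among them. C9 carries two methyl groups. In both reactions B7-H7 breaks, H7-C9 forms, and C9-N8 drops to a single bond. The varied group stands on N8, next to both B7 and C9, the atoms between which H7 passes. Each product is a neutral aminoborane: N8 carries the cyclopropyl or difluoromethyl group, an isopropyl group built on C9, and B7, which keeps two hydrogens.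

All barriers here come from one level, B3LYP-D3(BJ)/def2-SVP, in the gas phase; no lower barrier is named where the two lie within 1.0 kcal/mol; one set of geometries, from B3LYP-D3(BJ)/def2-SVP, serves both kinds of energy, and the harmonic frequencies come from there too; the zero of both barriers is the reactant at its lowest located minimum; to get the zero-point-corrected energy, the harmonic vibrations' zero-point energy is added to the electronic energy.

In electronic energy the calculation gives 25.4 kcal/mol for the cyclopropyl member and 22.6 kcal/mol for the difluoromethyl member, a gap of 2.8 kcal/mol with the difluoromethyl member as the lower.

The cyclopropyl member's barrier stands at 24.3 kcal/mol and the difluoromethyl member's at 21.8 kcal/mol in the zero-point-corrected energy; between the two lies a gap of 2.5 kcal/mol, the difluoromethyl member being the lower.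

Going from electronic energy to the zero-point-corrected energy, the barrier of the cyclopropyl member moves by -1.1 kcal/mol, that of the difluoromethyl member by -0.8 kcal/mol; the difluoromethyl member's barrier less the cyclopropyl member's makes a gap of -2.8 kcal/mol before the change and of -2.5 kcal/mol after, a move of 0.3 kcal/mol.

With 115 pairs of 80 reactions of this class counted, barriers move by 1.3 kcal/mol in the median, gaps by 0.3 kcal/mol, each taken without its sign; in eight of ten pairs the gap moves by 0.4 kcal/mol at most; where the gap is called in electronic energy, in 75 pairs, the order holds in the zero-point-corrected energy in 72, turns in none and is too close to call in 3; this pair is among those counted.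

As for a further pair of this class, what the gap is in electronic energy serves as the estimate in the zero-point-corrected energy, and 0.4 kcal/mol is what eight of ten keep within; a barrier by itself moves by 1.3 kcal/mol in the median, at least twice as far as a gap (0.3 kcal/mol); these numbers are on the change of the kind of energy alone, not on how true the harmonic treatment is.

This pair's gap moves by 0.3 kcal/mol, within the 0.4 kcal/mol that eight of ten keep; the pair's order holds: the difluoromethyl member has the lower barrier in electronic energy and in the zero-point-corrected energy.

How often such an estimate holds was counted on some computed cases of the class; for further cases it may hold less often.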